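`O[C@@H]1c2ccccc2[C:3](=[O:4])[C@@H]1c1ccccc1.[IrH+:1]1<-2<-3<-4<-5(<-[NH2:6]CC[N:7]1S(c1ccc(C)cc1)(=O)=O)<-[cH]1[cH]2[cH]3[cH-]5[cH]41`

The organic partner is an indanone, a five-membered ring fused to a benzene ring, and it lies beside the iridium complex as a separate molecule in the drawing. Its carbonyl carbon, C3, is flanked by the benzene ring and by the carbon holding a phenyl group, and a hydroxyl group sits on the remaining carbon of the five-membered ring. The step reads `O[C@@H]1c2ccccc2[C:3](=[O:4])[C@@H]1c1ccccc1.[IrH+:1]1<-2<-3<-4<-5(<-[NH2:6]CC[N:7]1S(c1ccc(C)cc1)(=O)=O)<-[cH]1[cH]2[cH]3[cH-]5[cH]41>>O[C@@H]1c2ccccc2[C@H:3]([OH:4])[C@@H]1c1ccccc1.[Ir+:1]<-1<-2<-3<-45(<-[cH]6[cH]4[cH]1[cH-]3[cH]62)[N:7](S(=O)(=O)c1ccc(cc1)C)CC[NH:6]5`.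

In kind, the step is a transfer of two hydrogens, one from iridium and one from nitrogen, to a carbonyl group. As drawn, C3-H1 and O4-H6 form, and Ir1-H1 and N6-H6 break. The origin of both geometries and energies is the neural network potential OrbMol v2. Now the metal, starting with how to read it. An arrow in the drawing marks a ligand atom that lends electrons to the metal, and neighbouring carbons with arrows are held side-on as one unit. The ligands on Ir1 at the start include cyclopentadienyl and a tosylated ethylenediamine. H1 sits on Ir1 and H6 on N6, while N7, the other nitrogen of the chain, holds the sulfonyl group. The charges drawn on the metal and on its ring cancel, and the complex is neutral. The end of the drawing holds a diol, with the new hydroxyl group on C3 and a fixed handedness at that carbon, and an iridium complex whose N6 keeps one hydrogen.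

Do the two drawn molecules meet as separate partners or as one unit? The two drawn molecules make up a single complex at the start and at the end. Which way round does the ketone sit against the metal, given that the drawing leaves that open? The aromatic ring on C3 points away from the ring ligand of Ir1, and the opposite arrangement was not computed. How far have the two hydrogens travelled at the top, and is each of their lengths in hand? At the transition state the hydride lies nearer to carbon than to the metal but still bridges both, and the proton is on the move. No length is given for O4-H6 in the transition structure, where the method is less sure.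

Then the shape, point by point, with the breaking bonds first. At the outset Ir1-H1 is 1.59 Å, at the top 1.97 Å, and N6-H6 runs from 1.02 Å at the outset to 1.16 Å at the top. The forming bonds come next. C3-H1 passes from 1.25 Å at the top to 1.10 Å at the finish, and O4-H6 is 0.97 Å at the finish. The carbonyl and the metal's links to the chain follow. At the outset O4-C3 is 1.21 Å, at the top 1.31 Å, at the finish 1.41 Å. Ir1-N6 is 2.14 Å at the outset, 2.09 Å at the top and 1.93 Å at the finish, and Ir1-N7 passes from 2.09 Å through 2.04 Å at the top to 2.02 Å. The proton's path gets one angle. The angle N6-H6-O4 measures 166° at the top.

Now the energies. OrbMol v2 was fitted to ωB97M-V/def2-TZVPD, and a small network taught at that level on like steps corrected its electronic energies. Zero-point energy is left out of the electronic energies, and a hydrogen moves in this step. Counting starts at the first minimum, with gas-phase electronic energy. The two hydrogens have to cross a 27.0 kcal/mol barrier. One conformer and arrangement of the partners was followed, and a lower one may exist. The same saddle point stands at 18.0 kcal/mol for the reverse step. The step ends 9.0 kcal/mol above its start. This is a single step of the cycle, from a complex treated as formed.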